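`COc1ccc(/[CH:5]=[CH:8]\[CH2:6][O:2][C:1]#[N:7])cc1`

Take N7-C5, the bond you have to make, and O2-C6, the bond you have to break, in this reaction: `COc1ccc(/[CH:5]=[CH:8]\[CH2:6][O:2][C:1]#[N:7])cc1>>COc1ccc([C@@H:5]([CH:8]=[CH2:6])[N:7]=[C:1]=[O:2])cc1`. The step drawn here, read from left to right, is a [3,3]-sigmatropic rearrangement of an allylic cyanate or thiocyanate to an isocyanate or isothiocyanate. What do you have on the left? A cyanate: a para-methoxyphenyl ring sits on C5, C5 is double-bonded to C8, C8 is joined to the methylene carbon C6, and C6 carries O2, which bears the cyano group of C1 and N7. Across C8-C5, the ring and C6 are drawn cis. And on the right? An isocyanate: N7 is bonded to C5, and N7, C1 and O2 form a chain with two double bonds meeting at C1. What becomes of the other bonds? C1-O2 rises to a double bond, and N7-C1 is a triple bond in the reactant and a double bond in the product. In the carbon chain, C8-C5 drops to a single bond and C6-C8 rises to a double bond, and C6 is the methylene end of a vinyl group. What sits on C5 in the product? A hydrogen, the aryl ring, C8 and N7: four different partners, with one configuration drawn at this stereocentre. How large is the ring at the transition state? The reacting atoms form a ring of six atoms. By reaction energy is meant the difference between the reactant and the product, each at its lowest located minimum; all energies are electronic energies in the gas phase; the two levels differ in how the energy is computed, not in the structures: the geometries are those of B3LYP-D3(BJ)/def2-SVP. For this step the calculation gives a reaction energy of -27.1 kcal/mol at B3LYP-D3(BJ)/def2-SVP and of -25.0 kcal/mol at ωB97M-V/def2-TZVP, a shift of +2.1 kcal/mol. Over 378 counted steps of this class, the same change of level shifts the reaction energy by +5.6 kcal/mol in the median, by +2.3 kcal/mol to +8.8 kcal/mol in eight of ten; this step is among those counted and lies under that span. For a further step of this class, add 5.6 kcal/mol to the value at B3LYP-D3(BJ)/def2-SVP, and the result estimates that step's reaction energy at ωB97M-V/def2-TZVP; 3.3 kcal/mol is the margin (how far that span reaches from its median); that margin is on the change of level alone. On this step: -27.1 kcal/mol plus 5.6 kcal/mol gives -21.5 kcal/mol; the calculation at ωB97M-V/def2-TZVP has -25.0 kcal/mol, a gap of 3.5 kcal/mol, outside the margin.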